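`C[SiH:5](C)[C:2](c1ccco1)=[O:1]`

We start at C2, the carbon in the middle of the board. It carries O1 by a double bond, a furan ring through the ring's two-position, and Si5. Si5 in turn carries two methyl groups and one hydrogen. Here is the step as drawn: `C[SiH:5](C)[C:2](c1ccco1)=[O:1]>>C[SiH:5](C)[O:1][C:2]c1ccco1`.

The step drawn here, read from left to right, is a 1,2-shift of silicon from carbon to oxygen in an acylsilane.

Reading across the arrow, Si5-O1 forms and Si5-C2 breaks, and C2-O1 drops to a single bond. That leaves C2 with two neighbours, O1 and the furan ring.

What should we look for from these structures alone? The forecaster reasoned that silicon would readily accept extra coordination. The silyl group should then lean toward O1 first. The forecaster expected Si5-O1 to build up while Si5-C2 was still substantially intact. Si5-C2 would then break as the second event, within one motion through one transition state. The forecaster thought the product would lie well above the reactant. The transition state should then resemble that product and be late. The forecaster argued that the carbonyl pi bond would have to be given up, and that this would make the climb costly. The furan ring and O1 should lower the barrier somewhat. The forecaster concluded with a barrier weighed from those two effects, in a one-stage profile.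

Now we turn to the calculation. For the numbers that come next, the level is B3LYP-D3(BJ)/def2-SVP in the gas phase and the energies are given in electronic energy, unless something else is named; a barrier is counted from the minimum at the reactant end of the path. The charges are IAO charges and the bond orders are of Wiberg's kind, in the IAO basis.

We keep our eyes on Si5, sitting between O1 and C2.

24% into the stretch of the path in which the bonds change, the electronic energy at B3LYP-D3(BJ)/def2-SVP in the gas phase stands at 34.3 kcal/mol above the minimum at the reactant end of the path; Si5-O1 is 1.93 Å long (bond order 0.33), Si5-C2 is 1.97 Å long (0.61).

Where does the transition state lie?

The transition state lies at 32% of the stretch of the path in which the bonds change.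

How high is that saddle point? The calculation gives a 28.4 kcal/mol barrier in electronic energy above the minimum at the reactant end of the path at ωB97M-V/def2-TZVP//B3LYP-D3(BJ)/def2-SVP in the gas phase. Beside it stands a 34.7 kcal/mol barrier in electronic energy above the minimum at the reactant end of the path at B3LYP-D3(BJ)/def2-SVP in the gas phase. The blind forecast of 28.0 kcal/mol for the barrier in electronic energy above the minimum at the reactant end of the path at B3LYP-D3(BJ)/def2-SVP in the gas phase was 6.7 kcal/mol too low.

On the place of the saddle point, the blind forecast that the transition state would be late does not hold: the two forming and breaking bonds have made 48% of their change in bond order at the transition state, on average: by that measure (under 40% early, over 60% late) it is central; where it lies on the way, in per cent of the stretch, is another measure.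

Do Si5-O1 and Si5-C2 change together or one after the other?

The blind forecast that Si5-O1 would change before Si5-C2 along the path stays open: the calculation does not settle it.

As for the shape of the path, the forecast that the path would run in one stage holds: along the path the bonds change in one stage.

Then we return to Si5, on its way from C2 to O1.

99% into the stretch of the path in which the bonds change, the electronic energy at B3LYP-D3(BJ)/def2-SVP in the gas phase stands at 28.7 kcal/mol above the minimum at the reactant end of the path; Si5-O1 is 1.75 Å long (bond order 0.65), Si5-C2 is 2.46 Å long (0.09).

For the step as a whole, we have a reaction energy of 27.2 kcal/mol in electronic energy between the minima at the two ends of the path at B3LYP-D3(BJ)/def2-SVP in the gas phase.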